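Which groups sit on or next to the reacting atoms? As drawn, the reaction is `Cl[C:2]#[N+:8][O-:9].C[Si](C)(C)/[CH:5]=[CH:7]\C>>C[Si](C)(C)[C@@H:5]1[C:2](Cl)=[N:8][O:9][C@@H:7]1C`. As drawn, from left to right, this step is a 1,3-dipolar cycloaddition of a nitrile oxide to an alkene.

What does the nitrile oxide carry at its reacting atoms? These are C2, N8 and O9, joined in that order. C2 bears a chlorine atom and no hydrogen, and a triple bond joins it to N8. N8 has a formal positive charge. O9 has a formal negative charge and is bonded to N8 alone.

What does the alkene carry? Its reacting atoms are C5 and C7, joined by a double bond. C5 bears the trimethylsilyl group and one hydrogen. C7 bears a methyl group and one hydrogen. The double bond is drawn with the trimethylsilyl and methyl groups on the same side.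

Which bonds change between these atoms? Two bonds form: C2-C5 joins the carbon end of the nitrile oxide to the silyl-bearing carbon, and O9-C7 joins its oxygen to the methyl-bearing carbon. C2-N8 drops to a double bond. C5-C7 drops to a single bond. O9-N8 is drawn single on both sides of the arrow.

What shape do the reacting atoms take at the saddle point? There, C2, C5, C7, O9 and N8 form a ring of five atoms.

What is new in the product? It holds a five-membered ring of three carbons, one nitrogen and one oxygen. The formal charges are gone, and C5 and C7 are drawn as stereocentres, each with its own group and one hydrogen.

Counted from the complex of the two partners: electronic energies, gas phase, geometries from B3LYP-D3(BJ)/def2-SVP throughout. From the separated molecules this step's barrier at B3LYP-D3(BJ)/def2-SVP reads 1.0 kcal/mol; they first bind to a complex 7.5 kcal/mol below them, and from that complex the barriers here are counted. Keep basis-set superposition in mind: with a double-zeta basis, partners that sit close use each other's basis functions, so the complex and the saddle point both come out a few kcal/mol too low relative to the separated molecules.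

The barrier of this step: 8.5 kcal/mol at B3LYP-D3(BJ)/def2-SVP; 9.1 kcal/mol at B3LYP-D3(BJ)/def2-TZVP; the move, +0.6 kcal/mol. Over 1,474 steps of the class, computed alike, that change has a median of +0.7 kcal/mol; its middle eight tenths run from +0.1 kcal/mol to +1.2 kcal/mol: this step lies inside that span. A next step of this class computed alike: its barrier at B3LYP-D3(BJ)/def2-SVP plus the class's median, give or take 0.6 kcal/mol, is what to expect at B3LYP-D3(BJ)/def2-TZVP: it held in eight of ten or more of these steps. For this step the sum is 9.2 kcal/mol and the barrier at B3LYP-D3(BJ)/def2-TZVP 9.1 kcal/mol: 0.1 kcal/mol apart, within the allowance; without the median added the miss is 0.6 kcal/mol; this step is one of the 1,474 steps counted.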